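Look at the groups on the reacting atoms in this reaction: `CC(=O)[C@@H:5]1[CH:9]=[CH:3][CH2:1][O:2][S@:7]1=O>>CC(=O)/[CH:5]=[CH:9]/[CH:3]=[CH2:1].O=[S:7]=[O:2]`. The step drawn here, read from left to right, is a retro-hetero-Diels-Alder loss of sulfur dioxide from a sultine to a diene. What stands on the left? A six-membered ring with one sulfur and one oxygen in it, the sultine `CC(=O)[C@@H:5]1[CH:9]=[CH:3][CH2:1][O:2][S@:7]1=O`. Start at C5: it carries one hydrogen and an acetyl group, and it is bonded to S7 and C9. C9 is joined to C3 by the ring's carbon-carbon double bond. C3 is bonded to the methylene carbon C1, and C1 to the ring oxygen O2. O2 is bonded to S7, which carries a second oxygen by a double bond outside the ring. C5 and S7 are both stereocentres as drawn. Which bonds must change? C5-S7 breaks and C1-O2 breaks. What becomes of S7? O2-S7 rises to a double bond, and S7 leaves as sulfur dioxide, `O=S=O`. And the carbon chain? It becomes the diene `[CH2:1]=[CH:3]/[CH:9]=[CH:5]/C(C)=O`: C5-C9 and C3-C1 each rise to a double bond, C9-C3 drops to a single bond, C1 is now a methylene end, and C5-C9 is drawn trans. What do you find at the saddle point? There the reacting atoms form a ring of six atoms, and the shape is exo, with the acetyl carbonyl group s-cis to the forming C5-C9 double bond. The two barriers are taken from the reactant at its lowest located minimum; one level serves throughout, B3LYP-D3(BJ)/def2-SVP, for geometries and harmonic frequencies too; free energies are for an ideal gas at 1 atm, 298.15 K; in this class one molecule passes through the saddle point. To reach a free energy of activation the electronic barrier is corrected for zero-point energy, for thermal enthalpy and, through minus the temperature times its change, for entropy. The electronic barrier of this step, 15.0 kcal/mol, becomes 13.4 kcal/mol in free energy: the correction amounts to -1.6 kcal/mol. Taken alone the entropy term amounts to -0.2 kcal/mol; with one molecule, translation is kept and rotation nearly so, and what changes is vibration. 324 of this class's steps give a median correction of -1.9 kcal/mol; their middle four fifths span -2.3 kcal/mol to -1.2 kcal/mol; the step told here lies inside that range. Taking 1.9 kcal/mol off the electronic barrier of each of these steps gave the one in free energy to within 0.7 kcal/mol in at least four cases in five: the margin to keep. For this step the median correction gives 13.1 kcal/mol, the computed barrier 13.4 kcal/mol: a gap of 0.3 kcal/mol, inside the margin.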